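`C[B:1](C)[CH2:8]/[CH:3]=[CH:5]/F`

Two methyl groups and the methylene carbon C8 sit on the boron atom B1 of `C[B:1](C)[CH2:8]/[CH:3]=[CH:5]/F`, and a fluorine sits on C5, at the other end of the three-carbon chain that starts at C8. The reaction as drawn is `C[B:1](C)[CH2:8]/[CH:3]=[CH:5]/F>>C[B:1](C)[C@H:5](F)[CH:3]=[CH2:8]`. As drawn, from left to right, this step is a 1,3-borotropic shift of an allylboron compound.

B1 carries three carbon substituents and no fourth atom: the two methyl groups, which lie outside the reacting atoms, and C8. Beside B1, C8 bears two hydrogens and is joined by a single bond to C3. C3 bears one hydrogen and is joined to C5 by a double bond. C5 is the fluorine-bearing end of that double bond, with one hydrogen beside the fluorine. Across the double bond, the fluorine and C8 are drawn trans to each other. C5 has no bond to boron in the reactant, and the chain separates it from B1 by C8 and C3.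

Four bonds change in this step. B1-C5 forms and B1-C8 breaks, so the boron atom changes its point of attachment from one end of the chain to the other. C8-C3 rises to a double bond, and C3-C5 drops to a single bond. The two boron-methyl bonds and the bond from C5 to fluorine stay as drawn.

What is new in `[CH2:8]=[CH:3][C@@H:5](F)[B:1](C)C` is a terminal double bond, with C8 as its methylene end, and a carbon C5 that bears boron, fluorine, hydrogen and the vinyl group. C5 is a stereocentre, drawn with one configuration.

Counted from the reactant at its lowest located minimum; in this class one molecule passes through the saddle point; all at B3LYP-D3(BJ)/def2-SVP, geometries and harmonic frequencies too, as an ideal gas at 298.15 K and 1 atm. Added here are the changes in zero-point energy and thermal enthalpy and the entropy term, which is minus the temperature times the change in entropy. 17.7 kcal/mol in electronic energy, 21.2 kcal/mol in free energy: a correction of +3.5 kcal/mol. The entropy term alone comes to +3.4 kcal/mol: a single molecule keeps its translation and nearly all its rotation on the way to the saddle point. Over 131 counted reactions of the class: a median of +2.8 kcal/mol, +1.4 kcal/mol to +4.1 kcal/mol for four in five; here it lies inside that range. Among these reactions a correction of +2.8 kcal/mol brought the electronic barrier to the one in free energy, within a margin of 1.4 kcal/mol, in at least four cases in five. Here: 17.7 kcal/mol plus 2.8 kcal/mol makes 20.5 kcal/mol, against 21.2 kcal/mol computed: 0.7 kcal/mol apart, inside the margin.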